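Student: If a paper quotes a barrier for this ring contraction, how far does that number depend on the level it was obtained at?

Tutor: Start with what the drawn structures tell you. The reactant `[H]/[N:9]=[C:7]1\[C:4](=C)O[CH:6]=[C:1]1C` is a five-membered ring holding one oxygen. C7 carries the exocyclic imine nitrogen N9, which bears a hydrogen. C4 sits next to the ring oxygen and carries an exocyclic methylene group. C1 bears a methyl group, and C6 is the ring carbon with one hydrogen, also bonded to the oxygen. In the product `C=[C:4]1O[CH:6]1[C:1](C)=[C:7]=[NH:9]` the oxygen, C4 and C6 make up a three-membered ring, and the chain from C1 through C7 to N9 hangs on C6.

Now read off which bonds must change. C4-C6 forms, and that closes the small ring. C4-C7 breaks, and that releases C7 from the old ring. C1-C6 drops to a single bond, and C7-C1 rises to a double bond. At the saddle point, four of the five labelled atoms form a ring, and one bond that changes only in its computed order, C7-N9, lies outside it.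

How high is the climb for such a reorganisation, and where does the product end lie? Before any value, the convention: energies are given in electronic energy at B3LYP-D3(BJ)/def2-SVP in the gas phase, unless something else is named, and a barrier is counted from the minimum at the reactant end of the path. The path located there has a barrier in electronic energy above the minimum at the reactant end of the path at B3LYP-D3(BJ)/def2-SVP in the gas phase that comes to 93.1 kcal/mol. For the product end the same calculation yields a reaction energy in electronic energy between the minima at the two ends of the path at B3LYP-D3(BJ)/def2-SVP in the gas phase that comes to 47.9 kcal/mol.

What do the other two levels say, as single points on those optimised structures? Take them one at a time. The first returns a barrier in electronic energy above the minimum at the reactant end of the path at M06-2X/def2-TZVP//B3LYP-D3(BJ)/def2-SVP in the gas phase that comes to 91.4 kcal/mol, beside a reaction energy in electronic energy between the minima at the two ends of the path at M06-2X/def2-TZVP//B3LYP-D3(BJ)/def2-SVP in the gas phase that comes to 43.3 kcal/mol. Set against the starting value, in electronic energy in the gas phase, the change from B3LYP-D3(BJ)/def2-SVP to M06-2X/def2-TZVP//B3LYP-D3(BJ)/def2-SVP lowers the barrier, counted from the minimum at the reactant end of the path, by 1.8 kcal/mol. The remaining level has a barrier in electronic energy above the minimum at the reactant end of the path at ωB97M-V/def2-TZVP//B3LYP-D3(BJ)/def2-SVP in the gas phase that comes to 92.8 kcal/mol, and with it comes a reaction energy in electronic energy between the minima at the two ends of the path at ωB97M-V/def2-TZVP//B3LYP-D3(BJ)/def2-SVP in the gas phase that comes to 44.6 kcal/mol. As for its shift, in electronic energy in the gas phase, the change from B3LYP-D3(BJ)/def2-SVP to ωB97M-V/def2-TZVP//B3LYP-D3(BJ)/def2-SVP moves the barrier, counted from the minimum at the reactant end of the path, by 0.4 kcal/mol, which counts as about the same.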